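Notes to self on a pair of tert-butyl shifts. Read the drawings before anything else. In `C=C(C)[NH:4][O:1][C:3](C)(C)C` the quaternary carbon C3 of the tert-butyl group hangs on O1, and O1 is bonded to N4, which carries one hydrogen and an isopropenyl group. In the product `C=C(C)[N@@H+:4]([O-:1])[C:3](C)(C)C` the tert-butyl group sits on N4, which is drawn with a positive formal charge, and O1 is drawn with a negative one. Two bonds change: C3-O1 breaks and C3-N4 forms. O1 and N4 are bonded on both sides, so the reacting atoms make a ring of three atoms at the saddle point. The second member, `C[C:3](C)(C)[O:1][NH:4]O` giving `C[C:3](C)(C)[N@@H+:4](O)[O-:1]`, has a hydroxy group on N4 where the isopropenyl group was. The one change sits directly on an atom that takes up a new bond.

What would one say from the drawings alone? The forecaster pictured a polarised transition state with cation-like character at C3. It reasoned that the barrier should respond to how willing the lone pair on N4 is to bond to C3. For the hydroxy member the forecaster argued that the neighbouring oxygen lone pairs would push the nitrogen lone pair up in energy, and that the reactant would have no conjugation to give up. For the isopropenyl member the forecaster thought that the lone pair would be tied up with the double bond, and that this stabilisation of the reactant would have to be paid for.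

Conventions before any energy: unless something else is named, an energy here is an electronic energy at B3LYP-D3/TZVP in the gas phase, and a barrier is counted from the reactant as the data set optimised it on its own. The energies are the RGD1 data set's own, at B3LYP-D3/TZVP; the set assigned each saddle point to its reaction with a trained classifier and reports no path followed from any of them at a DFT level; bond orders and charges are ours, at B3LYP-D3(BJ)/def2-SVP on the data set's geometries. On the two barriers: the blind forecast that the hydroxy member would have the lower barrier does not hold: the barrier in electronic energy at B3LYP-D3/TZVP in the gas phase (above the reactant as the data set optimised it on its own) for the hydroxy member, 68.0 kcal/mol, and that for the isopropenyl member, 68.6 kcal/mol, are about the same. As a difference, the barrier in electronic energy at B3LYP-D3/TZVP in the gas phase (above the reactant as the data set optimised it on its own) of the isopropenyl member and that of the hydroxy member lie 0.6 kcal/mol apart, which counts as about the same.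

Now the two saddle points, for which bond orders are Wiberg bond orders in the IAO basis and charges are IAO charges, at B3LYP-D3(BJ)/def2-SVP on the data set's geometries. The varied group stands on N4. The bond to ask about next is C3-N4, set against C3-O1. In one member, C3-O1 is further along than C3-N4 at the transition state of the isopropenyl member. In the other, at the transition state of the hydroxy member, C3-N4 is less advanced than C3-O1. On position, the transition state is central in both members. For the remaining descriptors, the two members are about the same in the mean share of their change in bond order that the two forming and breaking bonds have made, the charge on C3, the charge on O1 and the synchronicity, all at the transition state. The atom that carries the change is a separate entry: the charge on N4 at the transition state of the hydroxy member, 0.01 e, is more positive than that at the transition state of the isopropenyl member, -0.11 e. Finally the product side, where the calculation gives this comparison: the reaction energy in electronic energy at B3LYP-D3/TZVP in the gas phase (between the molecules of the two sides, each as the data set optimised it on its own) for the isopropenyl member, 20.4 kcal/mol, is higher than that for the hydroxy member, 4.0 kcal/mol.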